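As drawn in `COC(=O)[C:7]1=[CH:3][O:9][C:8]1(C)C>>COC(=O)[C:7]([CH:3]=[O:9])=[C:8](C)C`, the reactant carries a methyl ester group on C7, two methyl groups on C8 and one hydrogen on C3. The molecule is a four-membered ring of one oxygen and three carbons, with one carbon-carbon double bond inside the ring. C7 is doubly bonded to C3, C3 is singly bonded to O9, O9 is singly bonded to C8, and C8 is singly bonded to C7. C8 bears no hydrogen: its four neighbours are O9, C7 and the two methyl carbons. The carbonyl carbon of the ester group is the direct neighbour of C7, and the ester's own oxygens lie outside the ring. One molecule goes over into one molecule of the same formula, with no second reactant. The ring opens as O9-C8 breaks. In the same step, O9-C3 rises to a double bond, C7-C8 rises to a double bond, and C3-C7 drops to a single bond. The product is an open-chain aldehyde: C3 is now a carbonyl carbon with O9 as its carbonyl oxygen, and C7 and C8 now share the new carbon-carbon double bond.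

A card (a summary in numbers, counted over reactions of one class) of this reaction's class rests on 58 reactions that we have computed ourselves; each is, as drawn, a four-electron ring opening of a 2H-oxete; these reactions all start from 2H-oxete, 3-methyl-2H-oxete, or a 2,2-dimethyl-2H-oxete with a group at position 3. Electronic energies throughout, at ωB97M-V/def2-TZVP//B3LYP-D3(BJ)/def2-SVP in the gas phase; barriers are measured from the minimum at the reactant end of the path. The card's median barrier is 27.9 kcal/mol, and eight of ten of its barriers lie between 25.6 kcal/mol and 30.1 kcal/mol. As an estimate for a member left out, the median of the others has a mean absolute error of 1.4 kcal/mol; for 76% of the members it lies within two kcal/mol. The card's estimate for this reaction, made without it, comes to 28.0 kcal/mol. 23.7 kcal/mol is the barrier from this reaction's own calculation. Held against the range that eight in ten of the card's barriers fill, this barrier lies under its lower end. By 4.3 kcal/mol the estimate is too high: a miss larger than the card's mean error, 1.4 kcal/mol. At the saddle point, O9-C8 measures 2.06 Å to 2.12 Å in eight of ten of the card's reactions, 2.09 Å by the card's estimate and 2.12 Å in the calculation.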